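Start with what sits on the reacting atoms. The ylide is `C/[N+:2]([CH2-:5])=[CH:1]/[C:8](C)=O`. Its nitrogen N2 carries a methyl group, a bare methylene end C5 and a double bond to C1, and C1 carries an acetyl group through the carbonyl carbon C8. The formal plus stands on N2 and the formal minus on C5. The alkyne is `C[C:10]#[C:3]CC#N`, and its two ends are unlike: C10 carries a methyl group and C3 carries a cyanomethyl group.

C1 and C5 must each find one alkyne carbon, and there are two ways to pair them. Path 2 is drawn as `C/[N+:2]([CH2-:5])=[CH:1]/[C:8](C)=O.C[C:10]#[C:3]CC#N>>C[N:2]1[CH2:5][C:10](C)=[C:3](CC#N)[C@@H:1]1[C:8](C)=O`: C1-C3 forms and C5-C10 forms, with the cyanomethyl group landing next to the acetyl-bearing carbon. Path 1 is drawn as `C/[N+:2]([CH2-:5])=[CH:1]/[C:8](C)=[O:7].C[C:10]#[C:3]CC#N>>C[N:2]1[CH2:5][C:3](CC#N)=[C:10](C)[C@H:1]1[C:8](C)=[O:7]`: C1-C10 forms and C5-C3 forms, with the methyl group landing there. The products, `CC(=O)[C@H]1C(CC#N)=C(C)CN1C` and `CC(=O)[C@@H]1C(C)=C(CC#N)CN1C`, each hold a five-membered ring with one nitrogen and one carbon-carbon double bond.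

From the structures one would expect C5 to be the stronger source of electrons, because the acetyl group should pull density away from C1. The forecaster reasoned that the methyl group would make C10 the alkyne carbon most receptive to C5. It reasoned that the cyanomethyl group would point the same way by acting on the carbon remote from it. The forecaster thought that C3 would then be the better match for the weaker donor C1. Path 1 would pair the atoms the other way round, with C5 on the less receptive C3 and C1 on C10. The forecaster expected that path 2 would have the lower barrier.

What follows is electronic energy at ωB97M-V/def2-TZVP on geometries from B3LYP-D3(BJ)/def2-SVP in the gas phase, with each barrier counted from the separated molecules, wherever nothing else is named. On the two barriers, the blind forecast that path 2 would have the lower barrier does not hold: the barrier in electronic energy above the separated molecules at ωB97M-V/def2-TZVP//B3LYP-D3(BJ)/def2-SVP in the gas phase on path 2, 5.3 kcal/mol, and that on path 1, 5.8 kcal/mol, are about the same.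

What does each path look like at its saddle point? For path 2, C5-C10 at the transition state of path 2, 2.27 Å, is shorter than C1-C3, 2.51 Å. Distances alone leave open how far each new bond has come, and a bond order helps there. Bond orders are Wiberg bond orders in the IAO basis, at B3LYP-D3(BJ)/def2-SVP. On that measure, C1-C3 stands at 20% of its change in bond order at the transition state of path 2, and C5-C10 stands at 28% of its change in bond order.

Now path 1, where C1 meets C10 and C5 meets C3. Here C5-C3 at the transition state of path 1, 2.25 Å, is shorter than C1-C10, 2.55 Å. The bond orders give the companion figures: C1-C10 stands at 20% of its change in bond order at the transition state of path 1, and C5-C3 stands at 29% of its change in bond order. Where do these structures stand on the road from the separate molecules to the ring? The transition state is early in both paths.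

Back to the heights of the two saddle points. Set side by side, the barrier in electronic energy above the separated molecules at ωB97M-V/def2-TZVP//B3LYP-D3(BJ)/def2-SVP in the gas phase of path 1 and that of path 2 lie 0.5 kcal/mol apart, which counts as about the same. As for the two possible rings, path 2 and path 1 lie too close to name a winner.

The two products hold the same atoms and differ in where the methyl and cyanomethyl groups stand on the ring. Comparing them with the starting molecules, the reaction energy in electronic energy between the separate, relaxed molecules of the two sides at ωB97M-V/def2-TZVP//B3LYP-D3(BJ)/def2-SVP in the gas phase on path 2, -72.9 kcal/mol, and that on path 1, -72.6 kcal/mol, are about the same. The barriers can also be read at the level used for the geometries, and there the barrier in electronic energy above the separated molecules at B3LYP-D3(BJ)/def2-SVP in the gas phase on path 2, 1.6 kcal/mol, and that on path 1, 2.1 kcal/mol, are about the same.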